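Bonds to make and break in `Clc1ccccc1[C:7]#[N+:4][S-:5].CC(C)(C)[C:2]#[CH:9]>>CC(C)(C)[c:2]1[s:5][n:4][c:7](-c2ccccc2Cl)[cH:9]1`: C7-C9 and S5-C2 form, and both are new. Nothing on the drawing breaks outright. C7-N4 and C9-C2 each start as a triple bond and stay on as bonds of the ring in the product.

Reading the partners: in `[S-:5][N+:4]#[C:7]c1ccccc1Cl`, C7, N4 and S5 stand in a row, with the formal plus charge on N4 and the formal minus charge on S5, and C7 carries the chlorophenyl ring. In `[CH:9]#[C:2]C(C)(C)C`, C2 carries the tert-butyl group and C9 carries the hydrogen. So S5 joins the carbon with the tert-butyl group, and C7 joins the carbon with the hydrogen. The product `CC(C)(C)[c:2]1[cH:9][c:7](-c2ccccc2Cl)[n:4][s:5]1` has a five-membered ring. Going round it: S5, N4, C7, C9, C2, and back to S5.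

As drawn, from left to right, this step is a 1,3-dipolar cycloaddition of a nitrile sulfide to an alkyne.

The saddle point and the minima on both sides were optimised at B3LYP-D3(BJ)/def2-SVP, and the other levels below are single points on those geometries. Two things are open. How high is the barrier to these two new bonds? And how far do the barrier and the reaction energy differ from one level to the next?

Energies are given in electronic energy at B3LYP-D3(BJ)/def2-SVP in the gas phase, unless something else is named, and a barrier is counted from the separated molecules. The climb to the saddle point comes out as a barrier of 6.9 kcal/mol in electronic energy above the separated molecules at B3LYP-D3(BJ)/def2-SVP in the gas phase. The whole step carries a -79.9 kcal/mol reaction energy in electronic energy between the separate, relaxed molecules of the two sides at B3LYP-D3(BJ)/def2-SVP in the gas phase.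

Now the single points, one after another. What does the same saddle point come to in the first of them? The calculation gives a barrier of 11.2 kcal/mol in electronic energy above the separated molecules at M06-2X/6-31G(d)//B3LYP-D3(BJ)/def2-SVP in the gas phase. Set against B3LYP-D3(BJ)/def2-SVP, M06-2X/6-31G(d)//B3LYP-D3(BJ)/def2-SVP raises the barrier, counted from the separated molecules, by 4.3 kcal/mol, both in electronic energy in the gas phase. The whole step comes with a -82.4 kcal/mol reaction energy in electronic energy between the separate, relaxed molecules of the two sides at M06-2X/6-31G(d)//B3LYP-D3(BJ)/def2-SVP in the gas phase.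

Next comes another single point on the same geometries. How high is the saddle point now? It stands at a barrier of 9.0 kcal/mol in electronic energy above the separated molecules at PBE0-D3(BJ)/def2-TZVP//B3LYP-D3(BJ)/def2-SVP in the gas phase. Set against B3LYP-D3(BJ)/def2-SVP, PBE0-D3(BJ)/def2-TZVP//B3LYP-D3(BJ)/def2-SVP raises the barrier, counted from the separated molecules, by 2.0 kcal/mol, both in electronic energy in the gas phase. For the step as a whole, the number to note is a -88.3 kcal/mol reaction energy in electronic energy between the separate, relaxed molecules of the two sides at PBE0-D3(BJ)/def2-TZVP//B3LYP-D3(BJ)/def2-SVP in the gas phase.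

One single point remains, again on those geometries. What are its two numbers? For the saddle point, there is a barrier of 14.0 kcal/mol in electronic energy above the separated molecules at ωB97X-D/def2-TZVP//B3LYP-D3(BJ)/def2-SVP in the gas phase. Set against B3LYP-D3(BJ)/def2-SVP, ωB97X-D/def2-TZVP//B3LYP-D3(BJ)/def2-SVP raises the barrier, counted from the separated molecules, by 7.0 kcal/mol, both in electronic energy in the gas phase. The step from the two partners to the ring carries a -83.2 kcal/mol reaction energy in electronic energy between the separate, relaxed molecules of the two sides at ωB97X-D/def2-TZVP//B3LYP-D3(BJ)/def2-SVP in the gas phase.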